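Start with what sits where. In `CC(C)(C)[C:8]#[N+:3][CH2-:4]` a tert-butyl group sits on C8, and C4 is a bare methylene end. In `c1csc([C:5]#[CH:9])c1` a thienyl group sits on C5, and C9 carries a single hydrogen. The step as a whole is `CC(C)(C)[C:8]#[N+:3][CH2-:4].c1csc([C:5]#[CH:9])c1>>CC(C)(C)[C:8]1=[N:3][CH2:4][C:5](c2cccs2)=[CH:9]1`.

The step drawn here, read from left to right, is a 1,3-dipolar cycloaddition of a nitrile ylide to an alkyne.

What has to happen? Two bonds form, C4-C5 and C8-C9. The new ring in the product has five members.

How high should the barrier be? The forecaster reasoned that the ylide is a very reactive dipole and that the open triple bond should keep the barrier low. It expected the pairing of C4 with the substituted carbon C5 to push that barrier up. And the reaction energy? The forecaster reasoned that two new sigma bonds should outweigh the pi component and the weak ylide bonding that are spent. It expected a strongly negative reaction energy from that balance.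

One convention comes first: energies are given in electronic energy at ωB97M-V/def2-TZVP//B3LYP-D3(BJ)/def2-SVP in the gas phase and a barrier is counted from the separated molecules, unless something else is named. Counted that way, the saddle point stands at a 7.9 kcal/mol barrier above the separated molecules, in electronic energy at ωB97M-V/def2-TZVP//B3LYP-D3(BJ)/def2-SVP in the gas phase. The blind forecast of 11.0 kcal/mol for the barrier in electronic energy above the separated molecules at ωB97M-V/def2-TZVP//B3LYP-D3(BJ)/def2-SVP in the gas phase was 3.1 kcal/mol too high.

Now you can change the kind of energy. Zero-point energy comes next, and you reach an 8.3 kcal/mol barrier above the separated molecules, in electronic energy with zero-point energy at ωB97M-V/def2-TZVP//B3LYP-D3(BJ)/def2-SVP in the gas phase. Enthalpy brings an 8.3 kcal/mol barrier above the separated molecules, in enthalpy at ωB97M-V/def2-TZVP//B3LYP-D3(BJ)/def2-SVP in the gas phase. What about free energy? Here you meet a 19.6 kcal/mol barrier above the separated molecules, in free energy (harmonic, 1 atm) at ωB97M-V/def2-TZVP//B3LYP-D3(BJ)/def2-SVP in the gas phase. Treat the low modes after Grimme and you have a 21.3 kcal/mol barrier above the separated molecules, in free energy (low modes after Grimme, 1 atm) at ωB97M-V/def2-TZVP//B3LYP-D3(BJ)/def2-SVP in the gas phase.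

The standard state of a free energy for a dissolved molecule is the reference concentration at which that molecule is counted. Moving to the molar standard state, you find a 17.7 kcal/mol barrier above the separated molecules, in free energy (harmonic, 1 M) at ωB97M-V/def2-TZVP//B3LYP-D3(BJ)/def2-SVP in the gas phase. With the low modes after Grimme as well, the figure is a 19.4 kcal/mol barrier above the separated molecules, in free energy (low modes after Grimme, 1 M) at ωB97M-V/def2-TZVP//B3LYP-D3(BJ)/def2-SVP in the gas phase.

From where does the count begin? The two partners can also form a complex, and that minimum is a starting point of its own. Counted from there, you have an 11.9 kcal/mol barrier above the complex of the two partners, in electronic energy at ωB97M-V/def2-TZVP//B3LYP-D3(BJ)/def2-SVP in the gas phase. In free energy on the molar standard state, the same start gives a 14.1 kcal/mol barrier above the complex of the two partners, in free energy (harmonic, 1 M) at ωB97M-V/def2-TZVP//B3LYP-D3(BJ)/def2-SVP in the gas phase.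

Where does the step lead? The path ends with a -94.0 kcal/mol reaction energy between the minima at the two ends of the path, in electronic energy at ωB97M-V/def2-TZVP//B3LYP-D3(BJ)/def2-SVP in the gas phase. The calculation also has a -90.0 kcal/mol reaction energy between the minima at the two ends of the path, in electronic energy at B3LYP-D3(BJ)/def2-SVP in the gas phase. The two sides as relaxed molecules give a -98.7 kcal/mol reaction energy between the separate, relaxed molecules of the two sides, in electronic energy at ωB97M-V/def2-TZVP//B3LYP-D3(BJ)/def2-SVP in the gas phase. The blind forecast of -62.0 kcal/mol for the reaction energy in electronic energy between the separate, relaxed molecules of the two sides at ωB97M-V/def2-TZVP//B3LYP-D3(BJ)/def2-SVP in the gas phase was 36.7 kcal/mol too high.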